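Student: How high is the barrier when `CC(O)C(O)C(N)=O` splits into `C/C=C/O` and `NC(=O)O`, and what does the saddle point look like?

Tutor: Let me begin with somebody who saw only the drawings. The forecaster thought at once of a four-centre fragmentation. It reasoned that a small ring of reacting atoms would give long partial bonds with poor overlap. The forecaster expected this to make the step costly.

Here are the drawings themselves, with labels: `C[CH:6]([OH:7])[CH:9](O)[C:2](N)=O>>C/[CH:6]=[CH:9]/O.N[C:2](=O)[OH:7]`. In the reactant the hydroxyl oxygen O7 sits on C6, C6 is bonded to C9, and C9 is bonded to the amide carbon C2. In the products O7 sits on C2. So C2-O7 forms, C6-O7 breaks and C9-C2 breaks. C9-C6 rises to a double bond in the enol product. The four atoms O7, C6, C9 and C2 make up the ring of the transition state.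

Now the rest of the forecast. The forecaster reasoned that the amide carbon could accept the incoming oxygen. It thought that the amide nitrogen and the carbonyl oxygen would spread out the charge as the new bond grew. The forecaster held that the hydroxyl group on C9 would support the developing double bond and would ease the carbon-carbon cleavage. It thought that the methyl group on C6 might give weak support to positive character there. The forecaster judged that these helps would leave the cost above that of six-centre steps. On the shape, the forecaster reasoned that one strong bond would be made while two were broken and that the two sides should lie close in energy. From this it expected a central transition state. It expected the two carbon-oxygen distances at O7 to be alike in length.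

Then the calculation, geometry before energy. The saddle point shows 1.59 Å for C2-O7 and 1.75 Å for C9-C2 and 2.05 Å for C6-O7 at the transition state.

Lengths alone leave open how much of each bond is present, and for that a definition is needed: by bond order is meant the Wiberg bond order in the IAO basis, by charge the IAO charge, at B3LYP-D3(BJ)/def2-SVP on the data set's geometries. The calculation gives C2-O7 with a bond order of 0.67 at the transition state, C9-C2 with a bond order of 0.62 and C6-O7 with a bond order of 0.31. The backbone bond appears as C9-C6 with a bond order of 1.20. On how far each has come: C2-O7 stands at 64% of its change in bond order, and C6-O7 stands at 68% of its change in bond order. For the carbon-carbon bond, C9-C2 stands at 33% of its change in bond order. Over all of them, on average the three forming and breaking bonds stand at 55% of their change in bond order. The calculation also gives a synchronicity of 0.80 at the transition state. The charges at the two ends of the new bond come out as C2 with a charge of 0.51 e at the transition state and O7 with a charge of -0.55 e.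

Now your question on the height. One convention holds for the energies: what follows is electronic energy at B3LYP-D3/TZVP in the gas phase wherever nothing else is named, with each barrier counted from the reactant as the data set optimised it on its own. The energies are the RGD1 data set's own, at B3LYP-D3/TZVP; the set assigned the saddle point to this reaction with a trained classifier and reports no path followed from it at a DFT level; bond orders and charges are ours, at B3LYP-D3(BJ)/def2-SVP on the data set's geometries. For the forward step the calculation gives a barrier of 66.9 kcal/mol in electronic energy at B3LYP-D3/TZVP in the gas phase (above the reactant as the data set optimised it on its own). Between the two sides it gives a reaction energy of 18.8 kcal/mol in electronic energy at B3LYP-D3/TZVP in the gas phase (between the molecules of the two sides, each as the data set optimised it on its own). For the way back it gives a reverse barrier of 48.1 kcal/mol in electronic energy at B3LYP-D3/TZVP in the gas phase (above the separate products, each as the data set optimised it on its own).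

That leaves the verdicts, guess by guess. On the height: the blind forecast of 58.0 kcal/mol for the barrier in electronic energy at B3LYP-D3/TZVP in the gas phase (above the reactant as the data set optimised it on its own) came out 8.9 kcal/mol too low. On the look of the saddle point: the blind forecast that the transition state would be central holds: the transition state is central. On the forming bond: the blind forecast of 1.95 Å for C2-O7 at the transition state came out 0.36 Å too long. On the breaking carbon-oxygen bond: the forecast of 1.95 Å for C6-O7 came out 0.10 Å too short, which counts as a hit.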